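All the forecaster had to go on was the drawn reaction, `[H]/[N:2]=[C:4](/C)[O:1][CH:7]1[CH2:8][CH2:6]1>>C[C:4]([NH:2][CH2:8][CH:7]=[CH2:6])=[O:1]`, with the list of bonds that change. It had no geometry, no energy and no bond order to lean on. The drawing itself says a good deal. In the reactant `[H]/[N:2]=[C:4](/C)[O:1][CH:7]1[CH2:8][CH2:6]1` an oxygen, O1, ties the carbon C4 to C7, and C7 shares a three-membered ring with C8 and C6. C4 is doubly bonded to N2 and carries a methyl group. In the product `[CH2:6]=[CH:7][CH2:8][NH:2][C:4](C)=[O:1]` the small ring is gone. N2-C8 forms, C8-C6 breaks and O1-C7 breaks. C7-C6 rises to a double bond, C4-O1 rises to a double bond, and C4-N2 drops to a single bond. The reacting atoms form a ring of six atoms at the transition state.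

The forecaster reasoned that opening the small ring and turning the reactant's functional group into an amide should release much energy. The barrier should nonetheless be higher than for an ordinary allylic shift, it argued, because a carbon-carbon single bond has to be broken where otherwise a pi bond would merely move. It also thought that orbital overlap around the six-atom ring would be poor. The forecaster pictured positive charge building on C7 and negative charge spread over N2, C4 and O1. From this it expected both breaking bonds to be clearly stretched, and it expected O1-C7 to be stretched slightly more than C8-C6. Given the strong driving force, the forecaster judged that the transition state would be central, with the ring bond only partly opened.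

The saddle point and the energies at ωB97X-D3/def2-TZVP are those of the data set of Grambow, Pattanaik and Green: electronic energies in the gas phase, each side as the set optimised it. The set checked that the motion of the imaginary mode fits the bonds that change and reports no path followed down from the saddle point. Bond orders (Wiberg, IAO basis) and IAO charges are ours, at B3LYP-D3(BJ)/def2-SVP on the set's geometries, as is any energy named at that level.

Take the ring bond to begin with. The optimised structures have C8-C6 measuring 1.51 Å in the reactant and C8-C6 measuring 2.12 Å at the transition state. On that distance, the forecast of 1.95 Å for C8-C6 came out 0.17 Å too short. The bond from oxygen to the ring is next, with O1-C7 measuring 1.40 Å in the reactant and O1-C7 measuring 1.84 Å at the transition state. The forecast of 2.02 Å for O1-C7 came out 0.18 Å too long. The new bond to nitrogen shows N2-C8 measuring 2.28 Å, against N2-C8 measuring 1.45 Å in the product.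

The bond orders tell how much of each change is present at the saddle point: C8-C6 has made 57% of its change in bond order at the transition state, and O1-C7 has made 56% of its change in bond order. For the forming bond, N2-C8 has made 28% of its change in bond order. Over all three, on average the three forming and breaking bonds stand at 47% of their change in bond order. As to where the saddle point stands between the two sides: the blind forecast that the transition state would be central holds: this is a central transition state.

That leaves the energies. The product side comes out with a reaction energy of -22.7 kcal/mol. The way back has a reverse barrier above the product that comes to 90.3 kcal/mol. In the forward direction the calculation finds a 67.6 kcal/mol barrier above the reactant. For this height, the blind forecast of 39.0 kcal/mol for the barrier came out 28.6 kcal/mol too low.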